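`F[C:3]F.COC(=O)O[CH:8]=[C:5](C)C`

Which bonds does this step make and which does it lose, read from the structures alone? Two fluorine atoms sit on the reacting carbon C3 of `F[C:3]F`, a methyl carbonate group sits through its oxygen on C8 of `COC(=O)O[CH:8]=[C:5](C)C`, two methyl groups sit on the neighbouring C5, and the product drawn is `COC(=O)O[C@H:8]1[C:3](F)(F)[C:5]1(C)C`. The step drawn here, read from left to right, is an addition of a singlet carbene to an alkene (cyclopropanation). C3 is drawn with two neighbours and no formal charge. C8 and C5 are the two ends of the one carbon-carbon double bond of the alkene, and of these two ends only C8 bears a hydrogen. The two reactants end as a single molecule, and no atom leaves. Two bonds form, C3-C8 and C3-C5, and C3 then has four neighbours. The new bond C3-C8 joins the carbon bearing fluorine to the carbon bearing oxygen, and the new bond C3-C5 joins it to the carbon bearing the two methyl groups. C8-C5 drops to a single bond, and no bond breaks. The product is a cyclopropane, a ring of three carbon atoms. The drawing gives C8 a defined configuration, and C8 is the one stereocentre of the product. The class is one in which two molecules become one; a reaction energy here is the product side's energy less the reactant side's, taken between the separate, relaxed molecules of the two sides; geometries, harmonic frequencies and energies are all computed at B3LYP-D3(BJ)/def2-SVP in the gas phase. A correction of +4.1 kcal/mol leads from this step's reaction energy of -50.1 kcal/mol in electronic energy to -46.0 kcal/mol with zero-point energy. Every vibration keeps some energy even at absolute zero, its zero-point energy; two molecules end as one, so free motion has turned into further vibrations, and the product side holds more zero-point energy. Over all 22,029 computed steps in which two molecules become one, whatever their class, none larger than 28 non-hydrogen atoms, the middle one of the corrections is +4.5 kcal/mol; four in five stay between +3.4 kcal/mol and +5.6 kcal/mol; for a step whose class is not counted, that gives: electronic reaction energy plus 4.5 kcal/mol, margin 1.1 kcal/mol. That margin comes from the classes counted, most of them cycloadditions, and holds less often outside them. Set apart as this class, 134 counted steps show a median correction of +4.0 kcal/mol, with +3.6 kcal/mol to +4.3 kcal/mol for four in five; this step's own correction lies inside that range. Knowing the class sharpens the estimate: add 4.0 kcal/mol to the electronic reaction energy of a further step to reach the one with zero-point energy, margin 0.4 kcal/mol, that range's farthest reach from its median; neither margin says how accurate a reaction energy is at this level: each measures the spread of the correction. The coarser rule, worked on this step, gives -45.6 kcal/mol where the calculation has -46.0 kcal/mol: 0.4 kcal/mol apart, inside the coarser rule's margin of 1.1 kcal/mol. By the class's rule the estimate is -50.1 kcal/mol plus 4.0 kcal/mol, or -46.1 kcal/mol: a gap of 0.1 kcal/mol to the computed -46.0 kcal/mol, inside that rule's margin of 0.4 kcal/mol; on this step the class's rule is the closer of the two.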